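Bonds to make and break in `COC(=O)[C@:6]12[CH:9]=[CH:10][C@H:1]([CH2:3][CH2:5]1)[C:7](C#N)=[C:4]2C#N>>COC(=O)[c:6]1[cH:9][cH:10][cH:1][c:7](C#N)[c:4]1C#N.[CH2:3]=[CH2:5]`: C6-C5 and C1-C3 have to break, and every other change is one of bond order. The step drawn here, read from left to right, is a retro-Diels-Alder loss of an alkene from a bicyclooctadiene to an arene.

Note to self: get the skeleton straight before anything else. The reactant is `COC(=O)[C@:6]12[CH:9]=[CH:10][C@H:1]([CH2:3][CH2:5]1)[C:7](C#N)=[C:4]2C#N`, a bicycle with C6 and C1 as its two bridgeheads and three two-carbon bridges running between them. One bridge is C9-C10, drawn as a double bond, with one hydrogen on each of the two carbons. The second is C7-C4, also drawn double, with a cyano group on each carbon. The third is C3-C5, two methylene carbons joined by a single bond, with C3 attached to C1 and C5 attached to C6.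

Now the two reacting bridgeheads, which are different from each other. C6 has no hydrogen: it carries the ester group and is bonded to C9, C4 and C5. C1 carries one hydrogen and is bonded to C10, C7 and C3. Next door, C4 on the C6 side and C7 on the C1 side each bear a cyano group, while C9 and C10 each bear a hydrogen. So the bond C6-C5 ends on the carbon with the ester group, and the bond C1-C3 ends on the carbon with the hydrogen. C3 and C5 themselves bear only hydrogens, two on each.

Then the bookkeeping. Once C6-C5 and C1-C3 are gone, the methylene bridge leaves as ethene, `[CH2:3]=[CH2:5]`, and C3-C5 rises to a double bond. The ring of six made up of C6, C9, C10, C1, C7 and C4 stays behind and becomes the arene, `COC(=O)[c:6]1[cH:9][cH:10][cH:1][c:7](C#N)[c:4]1C#N`. Within that ring, C6-C9, C6-C4, C10-C1 and C1-C7 gain double-bond character. C9-C10 and C7-C4, the two drawn double bonds, fall in bond order. The arene keeps all its groups where they were: the ester group on C6, the cyano groups on C4 and C7, and hydrogens on C9, C10 and C1. Those three groups sit on three neighbouring ring atoms, in the order C6, C4, C7.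

Energies are electronic, at B3LYP-D3(BJ)/def2-SVP in the gas phase, counted from the minimum at the reactant end of the path; how far a bond has come means the share made of its change in Wiberg bond order between the path's two ends. This step's barrier is 28.6 kcal/mol and its reaction energy -2.7 kcal/mol. The saddle point has C6-C5 at 2.17 Å (bond order 0.42) and C1-C3 at 2.06 Å (bond order 0.49). On the mean the two breaking bonds have come 52% of their way at the saddle point; the 108 steps of its class computed alike show a median of 51%, eight of ten between 49% and 52%: this step lies at the upper edge of that span, within a point of its end. Up to a reaction energy of -5.2 kcal/mol, their median, these steps make up the more downhill half, with saddle points at a median of 50%; the other half at 52%: in this class the bonds have come less far at the saddle points of the more downhill steps; this step is of the less downhill half. Three classes, computed alike and ordered by their median reaction energies, each with that median and, behind it, the median of how far the bonds have come at its saddle points: a Diels-Alder reaction with an alkyne as the dienophile, 78 steps: -54.9 kcal/mol, 29%; a Diels-Alder reaction of an azine with an alkene, 219 steps: -6.8 kcal/mol, 42%; this step's class, 108 steps: -5.2 kcal/mol, 51%. In this step's class the bonds have come within 2 points of the class's median in eight of ten or more of the steps: so much to allow for on a next step of the class; less far the more downhill that next step is. On the same geometries the more reliable ωB97M-V/def2-TZVP gives this step a barrier of 35.6 kcal/mol and a reaction energy of +2.4 kcal/mol. Whether the step is uphill or downhill therefore depends on the level. At ωB97M-V/def2-TZVP the median reaction energy for this step's class would be about 0 kcal/mol in place of -5.2 kcal/mol. At ωB97M-V/def2-TZVP the median reaction energy for the Diels-Alder reaction of an azine with an alkene would be about -13 kcal/mol in place of -6.8 kcal/mol.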